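Let us start with what is drawn. The diene `[CH2:2]=[CH:8][C:6](=[CH2:1])Cl` carries a chlorine on C6, an inner carbon, and its two ends C1 and C2 are plain methylene groups. The partner `[CH2:4]=[C:7]1CCOC1=O` is a five-membered lactone whose ring carbon C7 sits next to the carbonyl group and bears an exocyclic methylene, C4. C2-C7 forms and C1-C4 forms, so C7 becomes a spiro carbon shared by the lactone and a new cyclohexene. The reacting atoms make a ring of six at the transition state, and the approach is endo.

Now, what would one say with no numbers at hand? The forecaster reasoned that the chlorine should help the diene only mildly. It reasoned that the carbonyl group next to C7 would make the alkene a reasonably reactive partner, and that building a quaternary centre at C7 would cost something. The barrier was therefore expected in the usual range of a moderately activated cycloaddition. For the reaction energy, the forecaster argued that trading two pi bonds for two sigma bonds should release a great deal, and that the spiro centre and the lost conjugation with the carbonyl would trim it slightly.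

We need a convention before any energy goes on the board: what follows is electronic energy at ωB97M-V/def2-TZVP on geometries from B3LYP-D3(BJ)/def2-SVP in the gas phase wherever nothing else is named, with each barrier counted from the separated molecules. For this saddle point we write down a barrier in electronic energy above the separated molecules at ωB97M-V/def2-TZVP//B3LYP-D3(BJ)/def2-SVP in the gas phase that comes to 18.1 kcal/mol. On that height, the blind forecast of 19.0 kcal/mol for the barrier in electronic energy above the separated molecules at ωB97M-V/def2-TZVP//B3LYP-D3(BJ)/def2-SVP in the gas phase came out 0.9 kcal/mol too high, which counts as a hit. The other side of the profile is a reaction energy in electronic energy between the separate, relaxed molecules of the two sides at ωB97M-V/def2-TZVP//B3LYP-D3(BJ)/def2-SVP in the gas phase that comes to -49.4 kcal/mol. The blind forecast of -40.0 kcal/mol for the reaction energy in electronic energy between the separate, relaxed molecules of the two sides at ωB97M-V/def2-TZVP//B3LYP-D3(BJ)/def2-SVP in the gas phase came out 9.4 kcal/mol too high.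

The same saddle point can be quoted in other kinds of energy. To begin, going from electronic energy to electronic energy with zero-point energy at B3LYP-D3(BJ)/def2-SVP in the gas phase raises the barrier, counted from the separated molecules, by 1.6 kcal/mol. The enthalpy of activation is the difference in heat content between the saddle point and the starting molecules at the chosen temperature. Here going from electronic energy to enthalpy at B3LYP-D3(BJ)/def2-SVP in the gas phase moves the barrier, counted from the separated molecules, by 0.9 kcal/mol, which counts as about the same. With free energy, going from electronic energy to free energy (harmonic, 1 atm) at B3LYP-D3(BJ)/def2-SVP in the gas phase raises the barrier, counted from the separated molecules, by 14.9 kcal/mol. Treating the low modes differently, going from electronic energy to free energy (low modes after Grimme, 1 atm) at B3LYP-D3(BJ)/def2-SVP in the gas phase raises the barrier, counted from the separated molecules, by 15.4 kcal/mol. Changing the standard state, we get a barrier in free energy (harmonic, 1 M) above the separated molecules at ωB97M-V/def2-TZVP//B3LYP-D3(BJ)/def2-SVP in the gas phase that comes to 31.1 kcal/mol.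

Next we keep the geometries and change the level: on the geometries optimised at B3LYP-D3(BJ)/def2-SVP, the saddle point's and those of the minima on both sides, the barrier in electronic energy above the separated molecules in the gas phase comes to 11.0 kcal/mol at B3LYP-D3(BJ)/def2-SVP, 17.2 kcal/mol at M06-2X/def2-TZVP, 12.0 kcal/mol at PBE0-D3(BJ)/def2-TZVP, 16.9 kcal/mol at ωB97X-D/6-311+G(d,p) and 18.1 kcal/mol at ωB97M-V/def2-TZVP. Finally the medium: going from the gas phase to the SMD (solvation model based on density) continuum model of toluene at B3LYP-D3(BJ)/def2-SVP, in electronic energy, moves the barrier, counted from the separated molecules, by 0.3 kcal/mol, which counts as about the same, and going from the gas phase to the SMD (solvation model based on density) continuum model of acetonitrile at B3LYP-D3(BJ)/def2-SVP, in electronic energy, lowers the barrier, counted from the separated molecules, by 1.4 kcal/mol.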